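`C[C:9](C)([N:8]=O)[CH2:4][CH3:6]`

Both reactions start from a tertiary nitroso compound and deliver the same nitrosomethane, `[CH3:6][N:8]=O`, beside an alkene. In both, C9 carries two methyl groups and the nitroso nitrogen N8, and C9 is joined to C4, which holds the methyl carbon C6. The labelled scheme for the parent is `C[C:9](C)([N:8]=O)[CH2:4][CH3:6]>>C[C:9](C)=[CH2:4].O=[N:8][CH3:6]`. Reading it bond by bond: C6-N8 forms, C4-C6 breaks, C9-N8 breaks, and C9-C4 rises to a double bond. The reacting atoms C4, C6, N8 and C9 close a ring of four atoms at the transition state.

The one change is on C4. In the hydrogen member, `[CH3:6][CH2:4][C:9](C)(C)[N:8]=O`, C4 is a methylene carbon; in the amino member, `CC(N)C(C)(C)N=O`, one of its hydrogens is replaced by an amino group, and the alkene formed is `CC(C)=CN`. The group therefore sits directly on an atom that gives up one bond and becomes an alkene carbon. What does this do to the barrier? Which of the changing bonds responds at the transition state, and where does the step end?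

For the energies, what follows is electronic energy at ωB97M-V/def2-TZVP on geometries from B3LYP-D3(BJ)/def2-SVP in the gas phase wherever nothing else is named, with each barrier counted from the minimum at the reactant end of the path. In the calculation, from the hydrogen member to the amino member the barrier in electronic energy above the minimum at the reactant end of the path at ωB97M-V/def2-TZVP//B3LYP-D3(BJ)/def2-SVP in the gas phase goes down by 10.5 kcal/mol, from 75.2 kcal/mol to 64.7 kcal/mol.

Next come the two transition states, and here by bond order is meant the Wiberg bond order in the IAO basis, at B3LYP-D3(BJ)/def2-SVP. As to its place along the path, the transition state is central in both members. The bond that starts at the substituted carbon is C4-C6, and its partner in the methyl transfer is C6-N8. On these measures, the two members are about the same in the mean share of their change in bond order that the three forming and breaking bonds have made, the share of its change in bond order that C6-N8 has made and the share of its change in bond order that C4-C6 has made, all at the transition state. The remaining bond is C9-N8, one atom away from the amino group. For it, the computed bond orders say that the share of its change in bond order that C9-N8 has made at the transition state of the amino member, 22%, is smaller than that at the transition state of the hydrogen member, 35%. Within each member the bonds can be set against each other: at the transition state of the hydrogen member, C4-C6 is further along than C9-N8, and at the transition state of the amino member, C4-C6 is further along than C9-N8. In addition, at the transition state of the amino member, C9-N8 is less advanced than C6-N8. How evenly do the bonds change? By that measure, the synchronicity at the transition state of the hydrogen member, 0.84, is larger than that at the transition state of the amino member, 0.74. At the product end, the reaction energy in electronic energy between the minima at the two ends of the path at ωB97M-V/def2-TZVP//B3LYP-D3(BJ)/def2-SVP in the gas phase for the amino member, 19.9 kcal/mol, is lower than that for the hydrogen member, 23.1 kcal/mol.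

Which share of bond change goes with the barrier in this pair? In this pair the lower barrier in electronic energy above the minimum at the reactant end of the path at ωB97M-V/def2-TZVP//B3LYP-D3(BJ)/def2-SVP in the gas phase goes with the smaller share of its change in bond order that C9-N8 has made at the transition state.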